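Read as drawn, `Fc1ccc([N:1]=[N+:2]=[N-:9])cc1.N#CC[CH:3]=[CH2:7]>>N#CC[C@H:3]1[N:9]=[N:2][N:1](c2ccc(F)cc2)[CH2:7]1` places a para-fluorophenyl ring on N1 of the azide, with N2 as the central nitrogen and N9 as the terminal one. On the alkene, C7 is a plain methylene end and C3 bears a cyanomethyl group. As drawn, from left to right, this step is a 1,3-dipolar cycloaddition of an azide to an alkene. Two bonds form, N1-C7 and N9-C3, and the five-membered ring of the product closes through them. C7-C3 drops to a single bond. N1-N2 drops to a single bond.

From these structures, the forecaster judged the pull of the cyano group on the double bond to be inductive and weak. The forecaster thought the fluorinated aryl ring would also have a weak effect on the azide. The forecaster concluded that neither partner was strongly activated, and it expected a barrier like those of unactivated azide additions to alkenes. For the energy of the whole step, the forecaster reasoned that two pi bonds would be traded for two sigma bonds, and it expected a clearly exothermic result. It also thought that the weak nitrogen-nitrogen single bond in the product would limit the energy released.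

A figure for the barrier needs a stated convention. Unless something else is named, an energy here is an electronic energy at ωB97M-V/def2-TZVP on geometries from B3LYP-D3(BJ)/def2-SVP in the gas phase and a barrier is counted from the separated molecules. On that footing, the calculation arrives at a barrier that comes to 17.8 kcal/mol above the separated molecules, in electronic energy at ωB97M-V/def2-TZVP//B3LYP-D3(BJ)/def2-SVP in the gas phase. The blind forecast of 21.0 kcal/mol for the barrier in electronic energy above the separated molecules at ωB97M-V/def2-TZVP//B3LYP-D3(BJ)/def2-SVP in the gas phase lies 3.2 kcal/mol over the calculated value.

Other levels can be applied to the same structures. Keeping the structures of the saddle point and of the minima on both sides as B3LYP-D3(BJ)/def2-SVP gave them, the barrier in electronic energy above the separated molecules in the gas phase is 11.7 kcal/mol at B3LYP-D3(BJ)/def2-SVP, 20.3 kcal/mol at M06-2X/def2-TZVP, 14.7 kcal/mol at PBE0-D3(BJ)/def2-TZVP, 17.0 kcal/mol at ωB97X-D/6-311+G(d,p) and 17.8 kcal/mol at ωB97M-V/def2-TZVP. Taking the geometry's own level as the reference, from B3LYP-D3(BJ)/def2-SVP to PBE0-D3(BJ)/def2-TZVP//B3LYP-D3(BJ)/def2-SVP the barrier, counted from the separated molecules, rises by 3.0 kcal/mol; both barriers are in electronic energy in the gas phase. With that same reference, from B3LYP-D3(BJ)/def2-SVP to ωB97X-D/6-311+G(d,p)//B3LYP-D3(BJ)/def2-SVP the barrier, counted from the separated molecules, rises by 5.3 kcal/mol; both barriers are in electronic energy in the gas phase. On the same footing, from B3LYP-D3(BJ)/def2-SVP to M06-2X/def2-TZVP//B3LYP-D3(BJ)/def2-SVP the barrier, counted from the separated molecules, rises by 8.6 kcal/mol; both barriers are in electronic energy in the gas phase.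

Solvent models come last. The barrier, counted from the separated molecules, rises by 2.1 kcal/mol on the way from the gas phase into a conductor-like polarizable continuum model of acetonitrile, at B3LYP-D3(BJ)/def2-SVP, in electronic energy. With the second model for that solvent, the barrier, counted from the separated molecules, moves by 0.5 kcal/mol on the way from the gas phase into the SMD (solvation model based on density) continuum model of acetonitrile, at B3LYP-D3(BJ)/def2-SVP, in electronic energy: the two values count as about the same. The next solvent brings the same two models. The barrier, counted from the separated molecules, rises by 1.2 kcal/mol on the way from the gas phase into a conductor-like polarizable continuum model of toluene, at B3LYP-D3(BJ)/def2-SVP, in electronic energy. In the second, the barrier, counted from the separated molecules, moves by 0.3 kcal/mol on the way from the gas phase into the SMD (solvation model based on density) continuum model of toluene, at B3LYP-D3(BJ)/def2-SVP, in electronic energy: the two values count as about the same.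

The step leads on to the triazoline ring of the product. The path ends with a reaction energy of -25.0 kcal/mol between the minima at the two ends of the path, in electronic energy at ωB97M-V/def2-TZVP//B3LYP-D3(BJ)/def2-SVP in the gas phase. The geometry's own level gives a reaction energy of -21.0 kcal/mol between the minima at the two ends of the path, in electronic energy at B3LYP-D3(BJ)/def2-SVP in the gas phase. The calculation also has a reaction energy of -31.0 kcal/mol between the separate, relaxed molecules of the two sides, in electronic energy at ωB97M-V/def2-TZVP//B3LYP-D3(BJ)/def2-SVP in the gas phase. The blind forecast of -26.0 kcal/mol for the reaction energy in electronic energy between the separate, relaxed molecules of the two sides at ωB97M-V/def2-TZVP//B3LYP-D3(BJ)/def2-SVP in the gas phase lies 5.0 kcal/mol over the calculated value.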